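`O=[C:3]=[CH:8]Cl.CC(C(C)C)=[C:9]=[O:2]`

Notes on the ketene pair, starting from what is drawn. In the first molecule C3 is the central carbon of a ketene: it carries the carbonyl oxygen and is double-bonded to C8. C8 is the end carbon, and it carries one hydrogen and the chlorine. In the second molecule C9 is the central carbon: it is double-bonded to O2 and, on its other side, to a carbon that carries a methyl group and an isopropyl group. So the chlorine sits directly on a reacting atom, while the two alkyl groups sit one atom away from C9. O2 carries nothing else at all. Here is the step as drawn: `O=[C:3]=[CH:8]Cl.CC(C(C)C)=[C:9]=[O:2]>>C/C(C(C)C)=[C:9]1/[C@H:8](Cl)[C:3](=O)[O:2]1`. The step drawn here, read from left to right, is a [2+2] cycloaddition of two ketenes to a 4-alkylidene beta-lactone (the diketene type).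

Now the right-hand side. The drawn product has a four-membered ring. Its ring atoms are C3, C8, C9 and O2. Two bonds form, C8-C9 and C3-O2. C8-C3 drops to a single bond, and C9-O2 drops to a single bond. C8 ends up as a stereocentre holding the chlorine and the hydrogen. C3 keeps its carbonyl oxygen outside the ring, and C9 keeps a double bond to the carbon with the methyl and isopropyl groups, also outside the ring.

From these structures the forecaster reasoned that the two new bonds would form with very different timing, since the partners would be electronically mismatched. It thought the chlorine on C8 would make C3 a strongly electrophilic site. It expected the other ketene to be electron-rich, with O2 as its most available nucleophilic point. O2 should therefore go for C3 at the start of the path, and a zwitterion-like charge distribution should build up. C8-C9 should close only once C3-O2 was substantially developed, which would make the path one of two stages through a single transition state. The forecaster judged that this transition state would be central. The forecaster reasoned that ketene reactivity and a chlorine stabilising negative charge would work against the two alkyl groups and the new ring in setting the barrier height.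

Now the path, from the reactant end onward. Unless something else is named, an energy here is an electronic energy at B3LYP-D3(BJ)/def2-SVP in the gas phase, and a barrier is counted from the complex of the two partners. By bond order is meant the Wiberg bond order in the IAO basis, by charge the IAO charge. At each stop, look at the distance and bond order of C8-C9 and C3-O2, with the energy next to them. 2% into the stretch of the path in which the bonds change, the electronic energy at B3LYP-D3(BJ)/def2-SVP in the gas phase stands at 13.6 kcal/mol above the complex of the two partners; C8-C9 is 2.46 Å long (bond order 0.07), C3-O2 is 2.41 Å long (0.04).

Where does the top of the climb sit in that stretch? The transition state comes at 33% of the stretch of the path in which the bonds change.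

Next, how high is that top? For the saddle point the calculation finds a 22.9 kcal/mol barrier in electronic energy above the complex of the two partners at B3LYP-D3(BJ)/def2-SVP in the gas phase. Beside it stands a 23.9 kcal/mol barrier in electronic energy above the complex of the two partners at ωB97M-V/def2-TZVP//B3LYP-D3(BJ)/def2-SVP in the gas phase. On the height, the blind forecast of 22.0 kcal/mol for the barrier in electronic energy above the complex of the two partners at B3LYP-D3(BJ)/def2-SVP in the gas phase was 0.9 kcal/mol too low, which counts as a hit. The blind forecast that the transition state would be central does not hold: judged by how far the bond changes have come, the transition state is early.

Now the two new bonds. Where along the stretch does each reach its midway mark? C8-C9 is half changed at 39% of the stretch of the path in which the bonds change, and C3-O2 is half changed at 55% of that stretch. As for their sequence, the blind forecast that C3-O2 would change before C8-C9 along the path has the numbers leaning against it: they put C8-C9 ahead, though not by enough on every measure for a firm call. The overall shape of the path: the forecast that the path would run in two stages does not hold: the path runs in one stage.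

Past the top, the energy is the thing to watch, along with the same pair of bonds. 74% into the stretch of the path in which the bonds change, the electronic energy at B3LYP-D3(BJ)/def2-SVP in the gas phase stands at 4.4 kcal/mol below the complex of the two partners; C8-C9 is 1.60 Å long (bond order 0.90), C3-O2 is 1.57 Å long (0.77). The point at 74% of that stretch is not the path's end: its energy stands 27.0 kcal/mol above the minimum at the product end of the path. The calculation gives a reaction energy of -31.4 kcal/mol in electronic energy between the minima at the two ends of the path at B3LYP-D3(BJ)/def2-SVP in the gas phase.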